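`C[N+:3](=[CH2:10])[CH-:8][C:2]1=[C:1]([CH3:5])CCC1>>C[N:3]([CH3:10])/[CH:8]=[C:2]1/CCC[C:1]1=[CH2:5]`

`C1C[C:2]([CH-:8][N+:3](C2CC2)=[CH2:10])=[C:1]([CH3:5])C1>>C1C/[C:2](=[CH:8]/[N:3](C2CC2)[CH3:10])[C:1](=[CH2:5])C1`

The pair shown is made of two reactions of a single class: each time, from left to right as drawn, a [1,6] shift of hydrogen from a methyl group, cis to the dipole on the far carbon of the vinyl group, to the methylene end of a vinyl azomethine ylide, giving an N-methyl-1-aminodiene.

The single change between the two reactions stands on N3: the methyl member has a methyl group there, the cyclopropyl member a cyclopropyl group, joined through one of its ring carbons. Each left-hand side is one molecule built on a five-membered carbon ring. In it, C1 and C2 are ring atoms joined by a double bond; C1 bears the methyl carbon C5, which carries H5, and C2 bears C8. C8 has a formal negative charge and links C2 to N3, which has a formal positive charge and a double bond to the methylene carbon C10. Each right-hand side is one uncharged molecule. The new bond is H5-C10, and H5-C5 is lost. C5-C1 rises to a double bond, and C2-C8 rises to a double bond; C1-C2 drops to a single bond, and N3-C10 drops to a single bond. On the right-hand side, C5 is a methylene carbon on the ring and C10 a methyl carbon on N3. On both sides the changed group sits on N3, an atom whose bond to C10 changes, and next to C10 and C8.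

Reactants and products keep the structures optimised at B3LYP-D3(BJ)/def2-SVP, where their harmonic frequencies are computed as well; the four reaction energies are computed at B3LYP-D3(BJ)/def2-SVP for the gas phase; lower means more negative or less positive, and a lower member is named only where the two differ by more than 1.0 kcal/mol; for both members the reaction energy is taken between the reactant and the product, each at its lowest located minimum, right-hand side less left-hand side; free energy is meant at 298.15 K, with each molecule as an ideal gas at 1 atm.

The reaction energies in electronic energy are -19.6 kcal/mol (the methyl member) and -21.6 kcal/mol (the cyclopropyl member): a difference of 2.0 kcal/mol, and the cyclopropyl member lies lower.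

For the reaction energy in free energy the calculation returns -17.4 kcal/mol for the methyl member and -20.6 kcal/mol for the cyclopropyl member; the difference comes to 3.2 kcal/mol, and the lower value belongs to the cyclopropyl member.

The difference, the cyclopropyl member's reaction energy less the methyl member's, is itself a reaction energy: that of a formal exchange, the cyclopropyl member's reaction run forwards and the methyl member's run backwards.

As the kind of energy changes, the methyl member's reaction energy shifts by +2.2 kcal/mol, the cyclopropyl member's by +1.0 kcal/mol; the difference between the two changes by 1.2 kcal/mol, from -2.0 kcal/mol to -3.2 kcal/mol.

From 63 reactions of this class 58 pairs were formed and counted: signs aside, the median is 1.4 kcal/mol for a reaction energy's shift and 0.4 kcal/mol for a difference's change, and 1.4 kcal/mol bounds the change in eight pairs out of ten; for the 51 pairs that can be ranked in electronic energy, the ranking in free energy is the same in 48, reversed in none and too close to call in 3; this pair was itself counted for the class.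

For a pair of the class that was not counted, the difference in electronic energy is kept as the estimate in free energy, with 1.4 kcal/mol either way covering eight cases out of ten; of the 51 ranked pairs the ranking survives in 48; single reaction energies are shifted at least twice as much, 1.4 kcal/mol against 0.4 kcal/mol in the median; the counts compare one setting with the other and give no verdict on the harmonic treatment.

Carried over unchanged, this pair's difference would be off by 1.2 kcal/mol, within the 1.4 kcal/mol allowed; in electronic energy as in free energy, the lower reaction energy belongs to the cyclopropyl member.

How often such an estimate holds was counted on some computed cases of the class; for further cases it may hold less often.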